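The ring in which the bonds change at the saddle point has five atoms, and the reaction as drawn names them: `Br[C:7]#[N+:4][O-:5].O=C[C:9](Cl)=[CH2:6]>>O=C[C@@:9]1(Cl)[O:5][N:4]=[C:7](Br)[CH2:6]1`. On the left stands `[O-:5][N+:4]#[C:7]Br`, an unbranched chain of oxygen, nitrogen and carbon with bromine on the carbon. O5 carries a negative formal charge, N4 a positive one, and N4 is joined to C7 by a triple bond. Beside it stands `[CH2:6]=[C:9](Cl)C=O`, in which C9 carries chlorine and a formyl group and is joined by a double bond to C6, a methylene end. Each molecule offers two atoms for new bonds: O5 and C7 at the ends of the chain, C6 and C9 at the ends of the double bond. In the product as drawn, `O=C[C@:9]1(Cl)[CH2:6][C:7](Br)=[N:4][O:5]1`, C7 is bonded to C6 and O5 to C9: oxygen sits on the carbon that bears chlorine and the formyl group, and the carbon that bears bromine is attached to the methylene carbon. Walking around the product's ring from O5 gives N4, C7, C6, C9 and back to O5, five ring atoms with one oxygen, one nitrogen and three carbons. N4 and C7 are joined by a double bond there, with bromine still on C7, and the formal charges on N4 and O5 are gone. C9 is a ring carbon with four different substituents: O5, C6, chlorine and the formyl group. C6 keeps its two hydrogens as a ring methylene. The formyl group carries no labelled atom, and its carbon-oxygen double bond is drawn unchanged on both sides. O5-N4 is drawn as a single bond on both sides. In the calculated transition state, the formyl group's carbonyl is s-cis to the reacting C6-C9 double bond. How high is the pass over which these bonds change?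

Each number in a solvent rests on single points at the gas-phase geometries, in electronic energy at B3LYP-D3(BJ)/def2-SVP, and is set against the gas phase; the barrier is counted from the complex of the two partners; up to 0.5 kcal/mol counts as about the same. For this ring closure the calculation gives a barrier of 8.4 kcal/mol in the gas phase. The conductor-like model raises the barrier by 0.1 kcal/mol in acetonitrile and raises it by 0.1 kcal/mol in toluene: both count as about the same as in the gas phase. SMD lowers the barrier by 0.4 kcal/mol in acetonitrile and lowers it by 0.1 kcal/mol in toluene: both count as about the same as in the gas phase. The conductor-like model and SMD lie within 0.5 kcal/mol of each other in the barrier, for each solvent. Charges are IAO charges. The labelled atoms are O5, N4 and C7 of the chain and C6 and C9 of the carbon-carbon double bond; at them C7-C6 and O5-C9 form, C7-N4 drops to a double bond and C6-C9 drops to a single bond. At the transition state the labelled atoms bear 0.19 e less charge, signs aside, than at the reactant end of the path. Take 100 steps computed alike whose labelled atoms bear over 0.10 e less charge, signs aside, at the transition state: acetonitrile in the conductor-like model lowers the barrier in 31 of them, leaves it about the same in 36 and raises it in 33; this step is among the 36 with about the same barrier; in SMD acetonitrile leaves this step's barrier about the same.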